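The step as drawn is `[CH:6]#[N+:9][NH-:7].C/[CH:4]=[CH:2]/C>>C[C@@H:4]1[CH:6]=[N:9][NH:7][C@H:2]1C`.

As drawn, from left to right, this step is a 1,3-dipolar cycloaddition of a nitrile imine to an alkene.

C6 of the nitrile imine carries a single hydrogen and is triple-bonded to N9, which bears the positive charge; N9 is joined to N7, which carries a single hydrogen and the negative charge. On the alkene, C4 and C2 are the two double-bonded carbons, each bearing one methyl group and one hydrogen, with the methyl groups drawn trans across the double bond. C6-C4 forms between the carbon end of the nitrile imine and one alkene carbon, and N7-C2 forms between its nitrogen end and the other. C6-N9 drops to a double bond, and C4-C2 drops to a single bond. The product is a five-membered ring of C4, C6, N9, N7 and C2 with no formal charge on any atom, and C4 and C2 are drawn as stereocentres.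

The level is B3LYP-D3(BJ)/def2-SVP throughout, and the kind of energy is electronic; the zero of every barrier is the separated molecules; a solvent model enters by single points alone, on the geometries optimised in the gas phase. In the gas phase this step's barrier is 6.6 kcal/mol; in a conductor-like polarizable continuum model of toluene it is 8.2 kcal/mol: the change of medium shifts the barrier by +1.6 kcal/mol. Taking the 217 counted steps of the class together, the shift of the barrier has +1.2 kcal/mol as its median and +0.8 kcal/mol to +1.7 kcal/mol as the span of eight in ten; this step, itself counted, lies within that span. For a further step that belongs to this class, the barrier in the conductor-like model of toluene is estimated as the one in the gas phase plus 1.2 kcal/mol; that estimate has a margin of 0.5 kcal/mol, the farthest that the span runs from its median; the margin tells how well the one medium's barrier can stand in for the other's, nothing on the continuum model's accuracy. With this step's own numbers the rule reads 6.6 kcal/mol plus 1.2 kcal/mol, or 7.8 kcal/mol, and the calculation in the conductor-like model of toluene has 8.2 kcal/mol, and that leaves 0.4 kcal/mol, inside the margin; without the 1.2 kcal/mol of the rule the gap is 1.6 kcal/mol.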